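`C[C@@:4](O)(N[CH:3]=[O:5])[CH:8]=O`

Which bonds are made and broken at C4-C3, C8-O5, C4-C8 and C3-O5 in `C[C@@:4](O)(N[CH:3]=[O:5])[CH:8]=O>>C[C@@:4]1(O)N[C@@H:3]1[O:5][CH:8]=O`, and how high is the barrier?

In this step, as in every member of its class, a carbon-carbon bond forms, a carbon-oxygen bond forms, a carbon-carbon bond breaks and a carbon-oxygen double bond becomes a single bond; the members are steps that start from one molecule, all from two public data sets and recomputed here. For the class it counts which bonds change and which of them share an atom, nothing else in the molecule; no member has more than 10 non-hydrogen atoms.

Start with the labels: C4-C3 forms, C8-O5 forms, C4-C8 breaks, and C3-O5 drops to a single bond. The reactant is built on C4, a carbon that bears a methyl group, a hydroxyl group, a nitrogen and the aldehyde carbon C8. The nitrogen on C4 carries one hydrogen and C3, the carbon of a formamide group, which bears one hydrogen and a double bond to O5. C8 bears one hydrogen and a doubly bonded oxygen that has no label. At the saddle point the reacting atoms form a ring of four atoms.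

The product holds a three-membered ring of C4, C3 and the nitrogen, an aziridine. C4 now bears the methyl group and the hydroxyl group beside its two ring bonds, and C3 bears one hydrogen and O5. O5 links C3 to C8, and C8, with its hydrogen and its doubly bonded oxygen, completes a formate ester group.

Barriers from the minimum at the reactant end of the path, in electronic energy, in the gas phase, on geometries optimised at B3LYP-D3(BJ)/def2-SVP. +1.2 kcal/mol: by so much this step's barrier moves from M06-2X/def2-TZVP, 84.4 kcal/mol, to ωB97M-V/def2-TZVP, 85.6 kcal/mol. The 119 steps of its class computed alike show +0.6 kcal/mol in the median for that change, eight of ten between -1.3 kcal/mol and +2.0 kcal/mol: this step lies inside that span. A median move of +0.6 kcal/mol is less than the scatter around it: the allowance counts for more than the median; what carries over to a next step computed alike is the barrier at M06-2X/def2-TZVP plus the class's median, with an allowance of 1.9 kcal/mol, as an estimate of the barrier at ωB97M-V/def2-TZVP: of the steps counted, eight of ten or more bear that out. Two distances for this step: 1.2 kcal/mol between its barriers at M06-2X/def2-TZVP and at ωB97M-V/def2-TZVP as they stand, 0.6 kcal/mol once the median is added (85.0 kcal/mol): the latter is within the allowance. The 119 steps counted include this step.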